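Which bonds have to be made and broken in `C[c:5]1[n:8][n:7][n:3](C2CC2)[n:9]1>>C[C:5]#[N+:9][N-:3]C1CC1.[N:8]#[N:7]`, and how high is the barrier?

C5-N8 and N3-N7 are the two bonds that have to break, and nothing has to be made between atoms that were unconnected in the reactant. As drawn, from left to right, this step is a loss of dinitrogen from a 2,5-disubstituted tetrazole to a nitrile imine.

Take the reactant slowly, from its drawing: `C[c:5]1[n:8][n:7][n:3](C2CC2)[n:9]1`. It is a five-membered ring of one carbon and four nitrogens, and going round it you meet C5, N8, N7, N3, N9 and then C5 again. C5 carries a methyl group. N3 carries a cyclopropyl group, a three-membered carbon ring joined through one of its carbons. N7, N8 and N9 carry no substituent and no hydrogen, and no atom of the reactant has a formal charge as drawn.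

Now place the two breaking bonds on that ring. They flank the ring bond N7-N8: C5-N8 on the side of N8, N3-N7 on the side of N7. Cutting both releases the pair N7 and N8 from the ring, and the three atoms C5, N9 and N3 remain as an open chain, with N9 as the one ring nitrogen still bonded to both of its neighbours.

The fragments are `C[C:5]#[N+:9][N-:3]C1CC1` and `[N:8]#[N:7]`. What is new in them: N7 and N8 now bear only each other, through a triple bond; C5 is triply bonded to N9; N9 bears a formal positive charge and N3 a formal negative charge.

The geometries come from B3LYP-D3(BJ)/def2-SVP; the barriers, electronic energies in the gas phase, count from the reactant at its lowest located minimum.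

This step's barrier reads 50.2 kcal/mol at M06-2X/def2-TZVP and 51.1 kcal/mol at ωB97M-V/def2-TZVP, a move by +0.9 kcal/mol.

The 125 steps of its class computed alike show +1.2 kcal/mol in the median for that change, eight of ten between +0.7 kcal/mol and +1.9 kcal/mol: this step lies inside that span.

In eight of ten or more of these steps the class's median, added to the barrier at M06-2X/def2-TZVP, gave the barrier at ωB97M-V/def2-TZVP to within 0.7 kcal/mol: on a next step of the class computed alike allow for that much.

For this step the sum is 51.4 kcal/mol and the barrier at ωB97M-V/def2-TZVP 51.1 kcal/mol: 0.3 kcal/mol apart, within the allowance.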